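`O=[C:6]1[CH2:7][CH:1]=[C:5](Cl)[C@H:2](c2ccccc2)[O:8]1`

Look first at what sits on the ring atoms that react. Each member is a six-membered lactone, and its ring runs C6, C7, C1, C5, C2, O8 and back to C6. C6 is the carbonyl carbon, C7 a methylene, C1 and C5 the two ends of the ring double bond, and O8 the ring oxygen. C2 bears a hydrogen and a phenyl group, and it stands between O8 and C5. The group that varies sits on C5, directly next to C2.

What happens to that ring? The chloro member can stand for all four: `O=[C:6]1[CH2:7][CH:1]=[C:5](Cl)[C@H:2](c2ccccc2)[O:8]1>>O=[C:6]=[O:8].Cl/[C:5]([CH:1]=[CH2:7])=[CH:2]\c1ccccc1`. The bonds C7-C6 and C2-O8 break, and the ring opens into carbon dioxide and an open-chain diene that keeps the phenyl group and the group on C5. C7-C1 rises to a double bond, and C5-C2 rises to a double bond. C1-C5 drops to a single bond. O8-C6 gains double-bond character.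

What differs between the four? Two carry a single halogen atom on C5: the chloro member, `O=[C:6]1[CH2:7][CH:1]=[C:5](Cl)[C@H:2](c2ccccc2)[O:8]1`, and the fluoro member, `O=[C:6]1[CH2:7][CH:1]=[C:5](F)[C@@H:2](c2ccccc2)[O:8]1`. The other two are joined to C5 through a carbon atom of a ring. The cyclopropyl member, `O=[C:6]1[CH2:7][CH:1]=[C:5](C2CC2)[C@H:2](c2ccccc2)[O:8]1`, has a three-membered carbon ring there. The oxazol-2-yl member, `O=[C:6]1[CH2:7][CH:1]=[C:5](c2ncco2)[C@H:2](c2ccccc2)[O:8]1`, has a five-membered ring with nitrogen and oxygen in it, attached at the carbon between those two atoms. In every member the group stands one bond from C2 and one bond from C1.

What would the group on C5 do to the barrier? The forecaster reasoned that it would act through its inductive pull and through its conjugation with the diene being born. The cyclopropyl group was expected to donate electron density and to ease the loss of the oxygen, which would place it lowest. The oxazol-2-yl group should conjugate well with the diene, but its help should be smaller, and it would come second. The forecaster thought that chlorine and fluorine would both pull electron density away at a cost to the transition state. It reasoned that fluorine would pull harder, and that the chloro member would come third and the fluoro member highest.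

How high are the barriers? Barriers are counted from the reactant at its lowest located minimum; unless something else is named they are given in electronic energy, in the gas phase, at ωB97M-V/def2-TZVP//B3LYP-D3(BJ)/def2-SVP. The blind forecast that the barriers would rise in the order the cyclopropyl member, the oxazol-2-yl member, the chloro member and the fluoro member does not hold: in rising order of the barrier in electronic energy above the reactant at its lowest located minimum at ωB97M-V/def2-TZVP//B3LYP-D3(BJ)/def2-SVP in the gas phase: the fluoro member, 41.0 kcal/mol, and the cyclopropyl member, 41.5 kcal/mol, about the same; the chloro member, 42.6 kcal/mol, and the oxazol-2-yl member, 42.9 kcal/mol, about the same. Across the four members the calculation gives a range of 1.9 kcal/mol between the lowest and the highest value of the barrier in electronic energy above the reactant at its lowest located minimum at ωB97M-V/def2-TZVP//B3LYP-D3(BJ)/def2-SVP in the gas phase in the series.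

Now the reaction energies. In rising order of the reaction energy in electronic energy between the separate, relaxed molecules of the two sides at ωB97M-V/def2-TZVP//B3LYP-D3(BJ)/def2-SVP in the gas phase: the fluoro member, -2.9 kcal/mol; the chloro member, 0.6 kcal/mol; the cyclopropyl member, 2.4 kcal/mol; the oxazol-2-yl member, 5.2 kcal/mol. Does the reaction energy go along with the barrier here? Among the four members, in three of the four pairs that differ in both, the lower barrier in electronic energy above the reactant at its lowest located minimum at ωB97M-V/def2-TZVP//B3LYP-D3(BJ)/def2-SVP in the gas phase goes with the lower reaction energy between the separate, relaxed molecules of the two sides, in the other one with the higher. The next question concerns the two bonds that break.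

The charges are IAO charges and the bond orders are of Wiberg's kind, in the IAO basis, at B3LYP-D3(BJ)/def2-SVP. How far has each of them come? C7-C6 has made 31% of its change in bond order at the transition state of the chloro member, while C2-O8 has made 72% of its change in bond order. C7-C6 has made 27% of its change in bond order at the transition state of the fluoro member, and C2-O8 has made 71% of its change in bond order. With the three-membered ring on C5, C7-C6 has made 32% of its change in bond order at the transition state of the cyclopropyl member, and C2-O8 has made 75% of its change in bond order. With the oxazol-2-yl group in that place, C7-C6 has made 34% of its change in bond order at the transition state of the oxazol-2-yl member, and C2-O8 has made 73% of its change in bond order. As for the place of the saddle point along the path, the transition state is central in all four members.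

Which charges do the atoms of the breaking bonds carry at that point? C2, the carbon with the phenyl group, is the place to begin. In rising order of the charge on C2 at the transition state: the fluoro member, 0.00 e; the chloro member, 0.03 e, and the cyclopropyl member, 0.03 e, and the oxazol-2-yl member, 0.04 e, about the same. Its neighbour O8 carries -0.46 e on O8 at the transition state of the chloro member and -0.46 e on O8 at the transition state of the fluoro member in the two halogen members. The two members joined through a ring carbon have -0.46 e on O8 at the transition state of the cyclopropyl member and -0.46 e on O8 at the transition state of the oxazol-2-yl member. On the carbonyl carbon C6, the halogen members show 0.53 e on C6 at the transition state of the chloro member and 0.52 e on C6 at the transition state of the fluoro member. The same atom carries 0.53 e on C6 at the transition state of the cyclopropyl member and 0.54 e on C6 at the transition state of the oxazol-2-yl member in the other two.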